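What sits on the reacting atoms? In the reactant `[H]/N=[C:9](\[C:4](C)=[C:3](\N)O)[CH2:7]C` the imine carbon C9 carries the nitrogen of the imine, the methylene carbon C7 of an ethyl group, and C4. C4 bears a methyl group and is drawn with a double bond to C3. C3 carries an amino group and a hydroxyl group.

Which bonds have to change? In the product `C[C:4](=[C:9]=N)[C:3](N)(O)[CH2:7]C` the ethyl group stands on C3. C7-C3 forms and C7-C9 breaks. C3-C4 drops to a single bond, and C9-C4 rises to a double bond, so that C4, C9 and the nitrogen are joined by two cumulated double bonds. The four labelled carbons C7, C9, C4 and C3 make up a ring of four atoms at the saddle point.

What would one expect from the structures alone? The forecaster reasoned that the migrating methylene carbon carries nothing that could stabilise a developing charge or radical. It reasoned that both partial bonds to C7 should therefore be weak. The forecaster argued that the amino and hydroxyl groups should make C3 a poor acceptor for an incoming alkyl group, and that the imine nitrogen should take up the electrons left behind only poorly. The forecaster thought that the two sides should lie close in energy, so that the cost would be paid by stretching C7-C9. The forecaster concluded that the old bond should be given up before the new bond has developed, and it expected the breaking bond to be further along than the forming one. Both distances were expected to be stretched beyond a normal single bond, with the forming one the longer.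

How long are the two bonds at the saddle point? The calculation gives 2.28 Å for C7-C3 and 2.12 Å for C7-C9 at the transition state. On the forming bond: the forecast of 2.25 Å for C7-C3 came out 0.03 Å too short, which counts as a hit. On the breaking bond: the forecast of 2.15 Å for C7-C9 came out 0.03 Å too long, which counts as a hit.

How far has each bond come? A word on terms: by bond order is meant the Wiberg bond order in the IAO basis, by charge the IAO charge, at B3LYP-D3(BJ)/def2-SVP on the data set's geometries. The calculation gives C7-C3 with a bond order of 0.31 at the transition state and C7-C9 with a bond order of 0.40. In shares of the change, C7-C3 has made 32% of its change in bond order, and C7-C9 has made 60% of its change in bond order. On the two changing bonds: the blind forecast that C7-C9 would be further along than C7-C3 at the transition state has the numbers leaning in its favour: they put C7-C9 ahead, though not by enough on every measure for a firm call.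

What has become of the two bonds of the carbon chain? The calculation gives C9-C4 with a bond order of 1.54 at the transition state and C3-C4 with a bond order of 1.05.

Where does the charge sit on the ring? The calculation finds a charge of -0.40 e on C7, a charge of 0.20 e on C9 and a charge of 0.42 e on C3.

Which side does the saddle point look like? By the calculation, on average the two forming and breaking bonds stand at 46% of their change in bond order, and the saddle point is central.

How high is the barrier? On the energies: barriers are counted from the reactant as the data set optimised it on its own; unless something else is named they are given in electronic energy, in the gas phase, at B3LYP-D3/TZVP. The RGD1 data set gives the energies, at B3LYP-D3/TZVP; ours, on the set's geometries, are the bond orders and charges, at B3LYP-D3(BJ)/def2-SVP; the set assigned the saddle point to this reaction with a trained classifier, and it reports no path followed from it at a DFT level. The calculation gives a barrier of 74.6 kcal/mol in electronic energy at B3LYP-D3/TZVP in the gas phase (above the reactant as the data set optimised it on its own). On the barrier: the blind forecast of 48.0 kcal/mol for the barrier in electronic energy at B3LYP-D3/TZVP in the gas phase (above the reactant as the data set optimised it on its own) came out 26.6 kcal/mol too low.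

How do the two sides compare? The calculation gives a reaction energy in electronic energy at B3LYP-D3/TZVP in the gas phase (between the molecules of the two sides, each as the data set optimised it on its own) that comes to 13.8 kcal/mol. At this level the calculation puts the two sides further apart in energy than was forecast. For the way back it gives a reverse barrier of 60.9 kcal/mol in electronic energy at B3LYP-D3/TZVP in the gas phase (above the product as the data set optimised it on its own).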